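Which bonds have to be made and broken, named by atom label, in `Fc1cccc([C:3]2=[CH:7][C@@H:5]3O[C@H:9]2[CH:2]=[CH:4]3)c1>>Fc1cccc(-[c:3]2[cH:7][cH:5]o[cH:9]2)c1.[CH:4]#[CH:2]`, and what does the calculation say of its barrier?

As drawn, from left to right, this step is a retro-Diels-Alder loss of an alkyne from a 7-oxanorbornadiene to a furan.

C5-C4 and C9-C2 are the two bonds that break, and no bond forms between atoms that were unbonded in the reactant; what is made here is bond order between atoms already joined. The reactant is one bicycle of seven ring atoms. C5 and C9 are its bridgeheads, and each bears one hydrogen. Three bridges link them: the oxygen atom, the two-carbon bridge of C7 and C3, and the two-carbon bridge of C4 and C2. The six carbons make up a six-membered ring, and the oxygen spans it from C5 to C9, so each two-carbon bridge closes a five-membered ring with the oxygen. The drawn double bonds are C7-C3 and C2-C4.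

The sole substituent stands on C3: a phenyl ring with fluorine meta to its bond to C3. C3 therefore bears no hydrogen, while C7, C2 and C4 bear one hydrogen each.

C5-C4 breaks on one side of the bicycle and C9-C2 on the other, and these two breaks release the bridge of C2 and C4 with its two hydrogens. C2-C4 rises to a triple bond. In the part that stays, C5-C7 rises to a double bond, C3-C9 rises to a double bond, and C7-C3 drops to a single bond. The oxygen stays bonded to C5 and C9, and the fluorophenyl group stays on C3.

New on the right are the five-membered furan ring, closed by the oxygen and the carbons C5, C7, C3 and C9, and a separate alkyne, so one molecule gives two.

In this class one molecule passes through the saddle point; level, geometries and harmonic frequencies: B3LYP-D3(BJ)/def2-SVP; an ideal gas, 298.15 K, 1 atm; barriers count from the reactant at its lowest located minimum.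

The Gibbs free energy of activation is the electronic barrier plus the changes in zero-point energy and thermal enthalpy, plus the entropy term, which is minus the temperature times the change in entropy.

The barrier goes from 36.9 kcal/mol in electronic energy to 33.2 kcal/mol in free energy: by -3.7 kcal/mol.

The entropy term alone comes to -1.1 kcal/mol: a single molecule keeps its translation and nearly all its rotation on the way to the saddle point.

196 reactions counted for the class: a median correction of -3.8 kcal/mol, four in five between -4.4 kcal/mol and -3.0 kcal/mol; here it lies inside that range.

Taking 3.8 kcal/mol off the electronic barrier of each of these reactions gave the one in free energy to within 0.8 kcal/mol in at least four cases in five: the margin to keep.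

Here: 36.9 kcal/mol less 3.8 kcal/mol leaves 33.1 kcal/mol, against 33.2 kcal/mol computed: 0.1 kcal/mol apart, inside the margin.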